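Two molecules meet in `C1CC1/[CH:2]=[CH:3]/[CH:6]=[CH2:7].CO/[CH:5]=[CH:1]/C#N>>CO[C@H:5]1[C@H:2](C2CC2)[CH:3]=[CH:6][CH2:7][C@@H:1]1C#N`: what has to be known before anything can be said about how they react? The forecaster reasoned that the cyano group should withdraw electron density from the alkene and that the methoxy group should donate into it. The step drawn here, read from left to right, is a Diels-Alder reaction. Partner A is `[CH2:7]=[CH:6]/[CH:3]=[CH:2]/C1CC1`, which bears C2, C3, C6 and C7, and partner B is `CO/[CH:5]=[CH:1]/C#N`, which bears C1 and C5.

Read from the drawing, C7 is the bare methylene end of partner A and C2 carries the cyclopropyl group. On partner B, C1 carries the cyano group and C5 the methoxy group. The product joins C7 to C1 and C2 to C5, so a new six-membered ring closes. Three things remain open: how long these two new bonds are at the saddle point, how far along the path that point lies, and how high it stands.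

The forecaster mistook C1 for the electron-poor site, which in partner B is C5, and judged C7 the more nucleophilic end of partner A. It reasoned that C7-C1 should therefore be the shorter distance at the saddle point. The forecaster expected C2-C5 to be the longer distance. It argued that this bond would link two substituted, electron-rich carbons (again a mistake, since C5 is electron-poor) and that the cyclopropyl and methoxy groups would repel each other. The forecaster concluded that the transition state should come early on the path, since the step should be strongly exergonic and the new bonds should stay far from their final lengths. For the height, the forecaster reasoned that mismatched activation on partner B and a substituted end on partner A should raise the barrier. It also expected the entropy cost of bringing two molecules together to add substantially to the free energy.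

What, then, are the two distances? The calculation finds C7-C1 measuring 2.20 Å at the transition state. The forecast of 2.15 Å for C7-C1 came out 0.05 Å too short, which counts as a hit. The optimised structure has C2-C5 measuring 2.19 Å. The forecast of 2.45 Å for C2-C5 came out 0.26 Å too long. Set side by side, C7-C1 at the transition state, 2.20 Å, and C2-C5, 2.19 Å, are about the same. What is the yardstick for these distances? The completed ring has C7-C1 measuring 1.55 Å at the product end of the path and C2-C5 measuring 1.55 Å.

Lengths alone leave open how far the electrons have moved, and that needs a second measure. For this, by bond order is meant the Wiberg bond order in the IAO basis, by charge the IAO charge, at B3LYP-D3(BJ)/def2-SVP. At the saddle point the two new contacts carry a bond order of 0.39 for C7-C1 at the transition state and a bond order of 0.38 for C2-C5. Inside partner A stand a bond order of 1.43 for C6-C3, a bond order of 1.45 for C7-C6 and a bond order of 1.43 for C3-C2. Partner B shows a bond order of 1.33 for C1-C5. How far along does that place the structure? On average the two forming bonds stand at 40% of their change in bond order. The blind forecast that the transition state would be early holds: the saddle point is early.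

Do the two new bonds share the work, and does the path pause anywhere? C2-C5 and C7-C1 are about equally far along at the transition state, and along the path C7-C1 and C2-C5 change together. Along the path the bonds change in one stage.

That leaves the energy, and its terms have to be fixed before any value means something: here the level is ωB97M-V/def2-TZVP//B3LYP-D3(BJ)/def2-SVP in the gas phase, energies are told in free energy (harmonic, 1 atm) and a barrier is measured from the separated molecules, save where something else is named. The path computed for this step runs through the endo saddle point. The balance of the whole step is a -21.2 kcal/mol reaction energy in free energy (harmonic, 1 atm) between the separate, relaxed molecules of the two sides at ωB97M-V/def2-TZVP//B3LYP-D3(BJ)/def2-SVP in the gas phase. What does the saddle-point geometry cost each molecule? Partner A pays an electronic distortion energy of partner A of 25.0 kcal/mol at B3LYP-D3(BJ)/def2-SVP in the gas phase. Partner B pays an electronic distortion energy of partner B of 14.8 kcal/mol at B3LYP-D3(BJ)/def2-SVP in the gas phase. Against these stands an electronic interaction energy of -17.9 kcal/mol between the two distorted partners at the transition state at B3LYP-D3(BJ)/def2-SVP in the gas phase. The computed path has a barrier that comes to 21.8 kcal/mol in electronic energy above the separated molecules at B3LYP-D3(BJ)/def2-SVP in the gas phase. The quantity that answers the question of height is a barrier that comes to 42.6 kcal/mol in free energy (harmonic, 1 atm) above the separated molecules at ωB97M-V/def2-TZVP//B3LYP-D3(BJ)/def2-SVP in the gas phase. The blind forecast of 26.0 kcal/mol for the barrier in free energy (harmonic, 1 atm) above the separated molecules at ωB97M-V/def2-TZVP//B3LYP-D3(BJ)/def2-SVP in the gas phase came out 16.6 kcal/mol too low.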